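Which atoms of these two molecules end up bonded to each other, and what does each side of the step look like?

Begin with the groups on the reacting atoms, which the drawing shows: `C[C:6](=[O:4])[C:1](c1ccncc1)=[C:7]=[O:9].C[C:5]#[C:3]C>>C[c:6]1[o:4][c:5](C)[c:3](C)[c:7](=[O:9])[c:1]1-c1ccncc1`.

The step drawn here, read from left to right, is a [4+2] cycloaddition of an alpha-oxoketene with an alkyne to a 4H-pyran-4-one.

On the left stands the ketene. Its C1 carries a pyridine ring, joined through the ring carbon opposite the nitrogen. C1 also carries an acetyl group, whose carbonyl carbon is C6, with a methyl group and the oxygen O4 on it. C1 is double-bonded to C7, and C7 is double-bonded to O9. Its partner is the alkyne: C5 and C3 share a triple bond, and each of these two carbons bears one methyl group.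

On the right stands a single molecule with a six-membered ring, running from O4 through C5, C3, C7, C1 and C6 back to O4. Two bonds are new. O4-C5 forms, joining the acetyl oxygen to one alkyne carbon. C7-C3 forms, joining the carbon that bears O9 to the other alkyne carbon. O4-C6 drops to a single bond, and C1-C7 drops to a single bond. C6-C1 rises to a double bond. C5-C3 is a triple bond on the left and a double bond on the right. No atom leaves either partner.

All energies are electronic energies in the gas phase; by reaction energy is meant the difference between the separate, relaxed molecules of the two sides; one set of geometries, optimised at B3LYP-D3(BJ)/def2-SVP, serves both levels. This step's reaction energy reads -62.5 kcal/mol at B3LYP-D3(BJ)/def2-SVP and -54.6 kcal/mol at B3LYP-D3(BJ)/def2-TZVP: a shift of +7.9 kcal/mol. Among the 277 steps counted for this class, the median shift is +7.7 kcal/mol and eight of ten fall between +7.0 kcal/mol and +8.8 kcal/mol; this step, one of those counted, lies inside that span. For a further step in this class, the reaction energy at B3LYP-D3(BJ)/def2-TZVP is estimated as the one at B3LYP-D3(BJ)/def2-SVP plus 7.7 kcal/mol, usually to within 1.1 kcal/mol, that span's farthest reach from its median; it is the shift's spread that the margin measures: how near either level comes to the true value is another matter. On this step: -62.5 kcal/mol plus 7.7 kcal/mol gives -54.8 kcal/mol, where B3LYP-D3(BJ)/def2-TZVP gives -54.6 kcal/mol, 0.2 kcal/mol away, inside the margin.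

How often such an estimate holds was counted on some computed cases of the class; for further cases it may hold less often.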